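Question: which bonds change in the step `CO[C:4](C)(C)[C:5](=O)[N:2]=[N+:6]=[N-:3]>>CO[C:4](C)(C)[N:2]=[C:5]=O.[N:6]#[N:3]`, and which molecules stand on its two sides?

As drawn, from left to right, this step is a Curtius rearrangement.

Answer: C4-N2 has to be made, and C4-C5 and N2-N6 have to be broken. C5-N2, drawn as a single bond on the left, rises to a double bond on the right. N6-N3 is drawn double on the left and triple on the right. The left side holds one molecule, the acyl azide `CO[C:4](C)(C)[C:5](=O)[N:2]=[N+:6]=[N-:3]`. Its carbonyl carbon C5 is bonded to the carbonyl oxygen, to C4 and to N2. C4 bears a methoxy group and two methyl groups. The azide chain runs from N2 through N6 to N3, with a formal positive charge on N6 and a formal negative charge on N3. The right side holds two molecules. One is the isocyanate `CO[C:4](C)(C)[N:2]=[C:5]=O`, in which N2 is bonded to C4 and C5, and C5 has double bonds to N2 and to the oxygen. The other is dinitrogen `[N:6]#[N:3]`, made up of N6 and N3, with no formal charge on either atom. The neighbours of N2 are C5 and N6 on the left, C4 and C5 on the right.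

One set of geometries, optimised at B3LYP-D3(BJ)/def2-SVP, serves both levels; each reaction energy is taken between the separate, relaxed molecules of the two sides; electronic energies in the gas phase are used throughout. From B3LYP-D3(BJ)/def2-SVP to B3LYP-D3(BJ)/def2-TZVP this step's reaction energy goes from -50.0 kcal/mol to -55.1 kcal/mol: the reaction energy shifts by -5.1 kcal/mol. Over 224 counted steps of this class, the median shift is -4.8 kcal/mol and eight of ten fall between -5.4 kcal/mol and -4.5 kcal/mol; among those counted, this step lies inside that span. For a further step of this class, take 4.8 kcal/mol off its reaction energy at B3LYP-D3(BJ)/def2-SVP to estimate the one at B3LYP-D3(BJ)/def2-TZVP; the margin is 0.6 kcal/mol, that span's farthest reach from its median; that margin is on the change of level alone. For this step the rule yields -50.0 kcal/mol less 4.8 kcal/mol, that is -54.8 kcal/mol, against -55.1 kcal/mol at B3LYP-D3(BJ)/def2-TZVP, 0.3 kcal/mol away, inside the margin.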